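Reading `C1CC1[C:6](=[CH2:2])[CH2:9][CH2:4][C:3](C1CC1)=[CH2:8]>>C1CC1[C:6]([CH2:2][CH2:8][C:3](C1CC1)=[CH2:4])=[CH2:9]`, the bond to make is C2-C8 and the bond to break is C9-C4. Nothing else in the molecule is cut or joined.

Follow the chain on the left. C2 is a terminal methylene carbon, double-bonded to C6. C6 carries a cyclopropyl group and is joined to C9, a methylene carbon. C9 is joined to C4, another methylene carbon, and C4 is joined to C3, which carries the second cyclopropyl group and is double-bonded to the terminal methylene carbon C8. That makes a chain of six carbons with a double bond at each end. The two ends, C2 and C8, are the atoms that have to meet, and the single bond in the middle of the chain, C9-C4, is the one that has to go.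

Now the right-hand side. C2 and C8 are the two inner methylene carbons there, joined by the new bond C2-C8, and C9 and C4 have become the terminal methylene carbons. The double bonds have therefore moved along the chain: C6-C9 rises to a double bond, C4-C3 rises to a double bond, C2-C6 drops to a single bond and C3-C8 drops to a single bond. Three pairs of electrons shift round the chain, which is the bookkeeping of a Cope rearrangement. Each cyclopropyl group is a three-membered ring, and both rings appear unchanged on the two sides, still on C6 and C3.

With the labels taken off, the two sides are one and the same molecule, `C=C(CCC(=C)C1CC1)C1CC1`. The reaction turns this compound into itself, and the labels alone tell us which carbons ended up where. As a synthetic chemist, I want to know what that reshuffle costs. At the saddle point, C2, C6, C9, C4, C3 and C8 form a ring of six atoms in a chair shape, with C2-C8 forming and C9-C4 breaking in the same step. How high does that saddle point stand?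

Energies are electronic, at B3LYP-D3(BJ)/def2-SVP; the barrier is counted from the minimum at the reactant end of the path; each number in a solvent rests on single points at the gas-phase geometries and is set against the gas phase; 0.5 kcal/mol or less counts as about the same. The calculation gives this rearrangement a barrier of 32.4 kcal/mol in the gas phase. For acetonitrile, the conductor-like model lowers the barrier by 0.1 kcal/mol; SMD lowers it by 1.2 kcal/mol: the first counts as about the same as in the gas phase. For toluene, the conductor-like model lowers the barrier by 0.1 kcal/mol; SMD lowers it by 1.3 kcal/mol: the first counts as about the same as in the gas phase. Acetonitrile and toluene leave the barrier about where the other does, 0.0 kcal/mol apart, both in the conductor-like model. Charges are IAO charges. The labelled atoms are the six chain carbons C2, C6, C9, C4, C3 and C8, where C2-C8 forms, C9-C4 breaks, C6-C9 and C4-C3 rise to double bonds, and C2-C6 and C3-C8 drop to single bonds. At the transition state the labelled atoms bear 0.14 e less charge, signs aside, than at the reactant end of the path. Take 100 steps computed alike whose labelled atoms bear over 0.10 e less charge, signs aside, at the transition state: acetonitrile in the conductor-like model lowers the barrier in 31 of them, leaves it about the same in 35 and raises it in 34; this step is among the 35 with about the same barrier; in SMD acetonitrile lowers this step's barrier.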